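The bonds to be made and broken are those of this reaction: `O=[N+]([O-])[C:6](CCC/[CH:7]=[CH:9]/[CH:3]=[CH2:5])=[CH2:8]>>O=[N+]([O-])[C@@:6]12CCC[C@@H:7]1[CH:9]=[CH:3][CH2:5][CH2:8]2`. As drawn, from left to right, this step is an intramolecular Diels-Alder reaction.

Two bonds have to be made: C5-C8 and C7-C6. None has to be broken outright: every pair of atoms bonded in the reactant stays bonded in the product. C5-C3 drops to a single bond, C9-C7 drops to a single bond, and C8-C6 drops to a single bond. C3-C9 rises to a double bond.

The reactant is one unbranched chain of nine carbon atoms. At one end stand four carbons in the sequence C7, C9, C3, C5, with double bonds between C7 and C9 and between C3 and C5, and a single bond between C9 and C3. C5 is a terminal methylene carbon, and the double bond at C7 is drawn trans. At the other end stands the double bond between C6 and C8, with C8 as a second terminal methylene carbon. Three methylene groups link C6 to C7. C6 carries the nitro group, drawn with a positive nitrogen and a negative oxygen, and the molecule as a whole is neutral. C6 bears no hydrogen; C7, C9 and C3 bear one each, and C5 and C8 two each. Among the six reacting atoms, the nitro group on C6 is the one substituent apart from the linking chain.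

The product holds a new six-membered ring of C6, C7, C9, C3, C5 and C8, with its one double bond between C9 and C3. The linking chain and the new C7-C6 bond close a five-membered ring, which shares that bond with the six-membered ring. C6 is now a quaternary carbon bearing the nitro group, and C7 keeps its hydrogen; the product is drawn with a defined configuration at both. C5 and C8 are now ring methylene carbons.

B3LYP-D3(BJ)/def2-SVP, gas phase, for energies, geometries and harmonic frequencies alike; in this class one molecule passes through the saddle point, and both barriers count from the reactant at its lowest located minimum. Added here is the change in zero-point energy, the energy that a molecule's vibrations keep even at absolute zero. 16.7 kcal/mol in electronic energy, 17.6 kcal/mol with zero-point energy: a correction of +0.9 kcal/mol. 338 reactions of the class are counted: their median correction is +0.8 kcal/mol, and four of five run from +0.4 kcal/mol to +1.1 kcal/mol. For a further reaction of the class: its electronic barrier plus 0.8 kcal/mol, margin 0.4 kcal/mol: enough in at least four of five counted reactions. This reaction's own sum, 17.5 kcal/mol, misses the computed 17.6 kcal/mol by 0.1 kcal/mol: inside the margin.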